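In `Cl[C:4]#[N+:3][O-:8]` a chlorine atom sits on C4, and C4 is triply bonded to N3, which carries O8. In `CS[C:5]1=[CH:9]C(=O)CCC1` C5 and C9 share the double bond of a six-membered ring. C5 bears a methylthio group, while C9 bears one hydrogen and stands next to the ketone carbonyl carbon. The step as drawn is `Cl[C:4]#[N+:3][O-:8].CS[C:5]1=[CH:9]C(=O)CCC1>>CS[C@@:5]12CCCC(=O)[C@@H:9]1[O:8][N:3]=[C:4]2Cl`.

The step drawn here, read from left to right, is a 1,3-dipolar cycloaddition of a nitrile oxide to an alkene.

Reading across the arrow, two bonds form, C4-C5 and O8-C9, which joins the chlorine-bearing carbon to the sulfur-bearing carbon and puts the oxygen on the carbon beside the ketone. C5-C9 drops to a single bond, and C4-N3 is drawn triple on the left and double on the right. At the saddle point the reacting atoms C4, C5, C9, O8 and N3 form a ring of five atoms.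

That saddle point and the minima on both sides were optimised at B3LYP-D3(BJ)/def2-SVP, and each other level is a single point on those geometries. This discussion concerns one saddle point and these levels alone, and it passes no judgement on any of them. Two questions are open. Which way does each change of level shift the barrier, and by how much? And what barrier stands at each level?

Unless something else is named, barriers are counted from the separated molecules and given in electronic energy, in the gas phase, at B3LYP-D3(BJ)/def2-SVP. Two of the other levels share a basis set, and they come first. In electronic energy in the gas phase, the change from B3LYP-D3(BJ)/def2-SVP to M06-2X/def2-TZVP//B3LYP-D3(BJ)/def2-SVP raises the barrier, counted from the separated molecules, by 10.2 kcal/mol. For the second of this pair, in electronic energy in the gas phase, the change from B3LYP-D3(BJ)/def2-SVP to PBE0-D3(BJ)/def2-TZVP//B3LYP-D3(BJ)/def2-SVP raises the barrier, counted from the separated molecules, by 4.5 kcal/mol. The third level brings another functional and another basis set: in electronic energy in the gas phase, the change from B3LYP-D3(BJ)/def2-SVP to ωB97X-D/6-311+G(d,p)//B3LYP-D3(BJ)/def2-SVP raises the barrier, counted from the separated molecules, by 5.9 kcal/mol.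

The barriers themselves stand in the same order. The geometry's own level gives a 10.7 kcal/mol barrier above the separated molecules, in electronic energy at B3LYP-D3(BJ)/def2-SVP in the gas phase. Next the calculation has a 20.9 kcal/mol barrier above the separated molecules, in electronic energy at M06-2X/def2-TZVP//B3LYP-D3(BJ)/def2-SVP in the gas phase. Then comes a 15.2 kcal/mol barrier above the separated molecules, in electronic energy at PBE0-D3(BJ)/def2-TZVP//B3LYP-D3(BJ)/def2-SVP in the gas phase. The series closes with a 16.6 kcal/mol barrier above the separated molecules, in electronic energy at ωB97X-D/6-311+G(d,p)//B3LYP-D3(BJ)/def2-SVP in the gas phase.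

What, then, separates the two ends of the step? The geometry's own level gives a reaction energy that comes to -41.1 kcal/mol between the separate, relaxed molecules of the two sides, in electronic energy at B3LYP-D3(BJ)/def2-SVP in the gas phase. Next stands a reaction energy that comes to -43.5 kcal/mol between the separate, relaxed molecules of the two sides, in electronic energy at M06-2X/def2-TZVP//B3LYP-D3(BJ)/def2-SVP in the gas phase. Then comes a reaction energy that comes to -42.4 kcal/mol between the separate, relaxed molecules of the two sides, in electronic energy at PBE0-D3(BJ)/def2-TZVP//B3LYP-D3(BJ)/def2-SVP in the gas phase. The series closes with a reaction energy that comes to -46.3 kcal/mol between the separate, relaxed molecules of the two sides, in electronic energy at ωB97X-D/6-311+G(d,p)//B3LYP-D3(BJ)/def2-SVP in the gas phase. Outside that comparison, ωB97M-V/def2-TZVP, which benchmarks usually find more accurate, gives this step a barrier of 16.5 kcal/mol on the same geometries. For steps of this kind ωB97M-V/def2-TZVP puts the reaction energy about 4 kcal/mol lower than M06-2X/def2-TZVP does, which would make it about -48 kcal/mol for this step.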